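In `N#CC[C:3]1=[CH:9][CH2:8][O:6][S@:2](=O)[CH2:1]1>>N#CC[C:3]([CH:9]=[CH2:8])=[CH2:1].O=[S:2]=[O:6]` a cyanomethyl group sits on C3 of the six-membered ring of the reactant, and it is the only carbon substituent on that ring. C3 carries the ring's carbon-carbon double bond to C9, which bears one hydrogen, and its other ring neighbour is the methylene C1, bonded to sulfur S2. S2 is a stereocentre as drawn: it bears a doubly bonded oxygen and the ring oxygen O6, and O6 is joined to the methylene C8, the ring neighbour of C9. The step drawn here, read from left to right, is a retro-hetero-Diels-Alder loss of sulfur dioxide from a sultine to a diene. Two bonds break: C1-S2 breaks and C8-O6 breaks. C1-C3 rises to a double bond, C9-C8 rises to a double bond and O6-S2 rises to a double bond, while C3-C9 drops to a single bond. At the saddle point the reacting atoms form a ring of six atoms, and its shape is exo. Neither product contains a ring. In the diene, C3 now bears C1 as a terminal methylene, and C9 bears C8 as the other. S2, O6 and the second oxygen make up sulfur dioxide, a separate molecule in which sulfur is no stereocentre. B3LYP-D3(BJ)/def2-SVP for energies, geometries and harmonic frequencies alike, an ideal gas at 298.15 K and 1 atm; in this class one molecule passes through the saddle point, and barriers count from the reactant at its lowest located minimum. To reach a free energy of activation the electronic barrier is corrected for zero-point energy, for thermal enthalpy and, through minus the temperature times its change, for entropy. In electronic energy the barrier is 22.7 kcal/mol, in free energy 20.2 kcal/mol: this step's correction comes to -2.5 kcal/mol. By itself the entropy term is -0.9 kcal/mol: on one molecule's way to the saddle point, translation and nearly all rotation stay as they were. 324 of this class's steps give a median correction of -1.9 kcal/mol; their middle four fifths span -2.3 kcal/mol to -1.2 kcal/mol; the step told here lies under that range. On a further step of the class take 1.9 kcal/mol off the electronic barrier and keep a margin of 0.7 kcal/mol: that held in at least four of five counted steps. Applied here the rule yields 20.8 kcal/mol, the calculation 20.2 kcal/mol; that leaves 0.6 kcal/mol, which is inside the margin; the margin is the greater distance from the median to an end of the range, so a step past the end nearer the median may still fall inside it.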